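Difluoromethyl member: `FC(F)[C:8]1=[CH:10][C:5](=[O:2])[C:4](=[O:1])[O:9]1>>FC(F)[C:8]([CH:10]=[C:5]=[O:2])=[O:9].[C-:4]#[O+:1]`

Isopropyl member: `CC(C)[C:8]1=[CH:10][C:5](=[O:2])[C:4](=[O:1])[O:9]1>>CC(C)[C:8]([CH:10]=[C:5]=[O:2])=[O:9].[C-:4]#[O+:1]`

Each of the two reactions drawn here, read from left to right, is a loss of carbon monoxide from a furan-2,3-dione to an alpha-oxoketene.

Same in both, the difluoromethyl member and the isopropyl member: a five-membered ring of O9, C4, C5, C10 and C8. C4 and C5 are neighbouring carbonyl carbons, C4 carrying O1 and C5 carrying O2. C4 is also bonded to the ring oxygen O9, and C10 bears one hydrogen and is double-bonded to C8. Two bonds break, O9-C4 and C4-C5, and no bond forms. That cuts C4 out of the ring with O1 still on it. What remains is an open chain: O9-C8 rises to a double bond, C10-C8 drops to a single bond, and C5-C10 rises to a double bond; in the piece cut out, C4-O1 rises to a triple bond. The products are carbon monoxide, made of C4 and O1, and the alpha-oxoketene, with C8 now a ketone carbon, C10 in the middle of the chain and C5 the ketene carbon holding O2. The one change is the group on C8: difluoromethyl in one member, isopropyl in the other. C8 is an end of neither breaking bond. It is bonded to O9, an end of O9-C4, which puts the group next to a bond-breaking atom. The group stays on C8 in the alpha-oxoketene.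

A gap is called only where it is larger than 1.0 kcal/mol; for either member a barrier is the height above the reactant at its lowest located minimum; the geometries come from B3LYP-D3(BJ)/def2-SVP for both kinds of energy, the harmonic frequencies from the same level; every barrier below is computed at B3LYP-D3(BJ)/def2-SVP in the gas phase; zero-point-corrected means that the zero-point energy of the harmonic vibrations is added to the electronic energy.

In electronic energy, the difluoromethyl member has a barrier of 23.9 kcal/mol and the isopropyl member one of 28.4 kcal/mol; the gap is 4.5 kcal/mol, and the lower barrier is the difluoromethyl member's.

In the zero-point-corrected energy the calculation gives 21.3 kcal/mol for the difluoromethyl member and 25.6 kcal/mol for the isopropyl member; the difluoromethyl member's is the lower by 4.3 kcal/mol.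

With the change of the kind of energy the difluoromethyl member's barrier moves by -2.6 kcal/mol and the isopropyl member's by -2.8 kcal/mol; the gap, the isopropyl member's barrier less the difluoromethyl member's, goes from +4.5 kcal/mol to +4.3 kcal/mol: a move of 0.2 kcal/mol.

Among 345 counted pairs that 238 reactions of the class form, 2.8 kcal/mol is the median size of a barrier's move and 0.1 kcal/mol that of a gap's; eight of ten gaps move by 0.2 kcal/mol or less; counted over the 196 pairs whose gap is called in electronic energy: the same order in the zero-point-corrected energy in 191, the other order in none, too close to call in 5; this pair is one of those counted.

As for a further pair of this class, take the gap in electronic energy as the estimate of the gap in the zero-point-corrected energy, usually to within 0.2 kcal/mol; a barrier by itself moves by 2.8 kcal/mol in the median, at least twice as far as a gap (0.1 kcal/mol); the 0.2 kcal/mol comes from the spread of the gaps' moves and says nothing of the error of the harmonic treatment.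

The gap of this pair moves by 0.2 kcal/mol, which lies within the 0.2 kcal/mol that covers eight cases of ten; the difluoromethyl member has the lower barrier in electronic energy and in the zero-point-corrected energy alike: the order holds.

How often such an estimate holds was counted on some computed cases of the class; for further cases it may hold less often.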